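What sits on the reacting atoms in `O=C[C:4](COC/[CH:2]=[CH:3]/[CH:1]=[CH2:7])=[CH2:9]>>O=C[C@@:4]12COC[C@@H:2]1[CH:3]=[CH:1][CH2:7][CH2:9]2`? C4 carries the aldehyde group and one end of the tether, and its partner in the double bond, C9, is a terminal methylene. From C4 the tether runs through a methylene, the ether oxygen and a second methylene to C2. C2 is one end of the diene, and the terminal methylene C7 is the other. Which bonds have to change? C7-C9 forms and C2-C4 forms. In the drawing, C1-C3 rises to a double bond, while C7-C1, C3-C2 and C9-C4 each drop to a single bond. The product as drawn has a five-membered ring holding the oxygen, fused to a six-membered ring.

As drawn, from left to right, this step is an intramolecular Diels-Alder reaction.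

What would such a closure cost? The forecaster reasoned that the aldehyde group should pull the barrier below that of an unactivated pair. It reasoned that the short tether, the new quaternary carbon at C4 and the need to bring the diene into its s-cis form about C1-C3 would push the other way. The forecaster judged that the flexible ether tether would keep this cost limited. On the overall balance, the forecaster argued that two pi bonds becoming two sigma bonds should release energy. It expected the fused five-membered ring and the quaternary centre to give some of that back.

Before any number can mean anything, its terms have to be fixed. The level is ωB97M-V/def2-TZVP//B3LYP-D3(BJ)/def2-SVP in the gas phase, the energies are given in electronic energy and a barrier is counted from the reactant at its lowest located minimum, unless something else is named. The saddle point in question has a cis ring fusion and an s-cis carbonyl group. How high does it stand? The calculation arrives at a barrier of 23.2 kcal/mol in electronic energy above the reactant at its lowest located minimum at ωB97M-V/def2-TZVP//B3LYP-D3(BJ)/def2-SVP in the gas phase. The blind forecast of 22.0 kcal/mol for the barrier in electronic energy above the reactant at its lowest located minimum at ωB97M-V/def2-TZVP//B3LYP-D3(BJ)/def2-SVP in the gas phase was 1.2 kcal/mol too low, which counts as a hit.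

Is that the one number to quote? Ask first where the path itself starts. Its reactant end is a minimum of its own, and from there the count comes to a barrier of 18.0 kcal/mol in electronic energy above the minimum at the reactant end of the path at ωB97M-V/def2-TZVP//B3LYP-D3(BJ)/def2-SVP in the gas phase.

And how much of the figure belongs to the method? Keeping the structures of the saddle point and of the minima on both sides as B3LYP-D3(BJ)/def2-SVP gave them, the barrier in electronic energy above the reactant at its lowest located minimum in the gas phase is 18.1 kcal/mol at B3LYP-D3(BJ)/def2-SVP, 23.9 kcal/mol at B3LYP/6-31G(d), 20.3 kcal/mol at B3LYP-D3(BJ)/def2-TZVP, 17.6 kcal/mol at PBE0-D3(BJ)/def2-TZVP and 23.2 kcal/mol at ωB97M-V/def2-TZVP. What does each change do, step by step? For the smaller basis without the dispersion term, from B3LYP-D3(BJ)/def2-SVP to B3LYP/6-31G(d)//B3LYP-D3(BJ)/def2-SVP the barrier, counted from the reactant at its lowest located minimum, rises by 5.8 kcal/mol; both barriers are in electronic energy in the gas phase. Next, from B3LYP-D3(BJ)/def2-SVP to B3LYP-D3(BJ)/def2-TZVP//B3LYP-D3(BJ)/def2-SVP the barrier, counted from the reactant at its lowest located minimum, rises by 2.2 kcal/mol; both barriers are in electronic energy in the gas phase. Then, from B3LYP-D3(BJ)/def2-SVP to PBE0-D3(BJ)/def2-TZVP//B3LYP-D3(BJ)/def2-SVP the barrier, counted from the reactant at its lowest located minimum, moves by 0.5 kcal/mol: the two values count as about the same; both barriers are in electronic energy in the gas phase.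

Where does the step lead? The geometry's own method finds a reaction energy of -38.2 kcal/mol in electronic energy between the minima at the two ends of the path at B3LYP-D3(BJ)/def2-SVP in the gas phase. The path also has a reaction energy of -42.7 kcal/mol in electronic energy between the minima at the two ends of the path at ωB97M-V/def2-TZVP//B3LYP-D3(BJ)/def2-SVP in the gas phase. The step shows a reaction energy of -37.5 kcal/mol in electronic energy between the reactant and the product, each at its lowest located minimum at ωB97M-V/def2-TZVP//B3LYP-D3(BJ)/def2-SVP in the gas phase. The blind forecast of -36.0 kcal/mol for the reaction energy in electronic energy between the reactant and the product, each at its lowest located minimum at ωB97M-V/def2-TZVP//B3LYP-D3(BJ)/def2-SVP in the gas phase was 1.5 kcal/mol too high, which counts as a hit.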